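`O=[C:9]1[CH2:4][C@@:8](c2ccc(F)cc2)(C(F)(F)F)[O:2]1>>O=[C:9]=[CH2:4].Fc1ccc([C:8](C(F)(F)F)=[O:2])cc1`

`CC(=O)OC[C@:8]1(C(F)(F)F)[CH2:4][C:9](=O)[O:2]1>>CC(=O)OC[C:8](C(F)(F)F)=[O:2].O=[C:9]=[CH2:4]`

Each of the two reactions drawn here, read from left to right, is a [2+2] cycloreversion of a beta-lactone to a ketene and a carbonyl compound.

The 4-fluorophenyl member and the acetoxymethyl member share their reacting core: each reactant is a beta-lactone, a ring of four atoms made up of three carbons and one oxygen. Going round that ring, O2 is bonded to the carbonyl carbon C9, C9 to the methylene carbon C4, C4 to the quaternary carbon C8, and C8 back to O2. C8 bears a trifluoromethyl group in each reactant. The same two ring bonds break in both reactions: C4-C8 and O2-C9. C4-C9 rises to a double bond, and with the exocyclic oxygen on C9 this gives ketene, the product common to the two reactions. C8-O2 rises to a double bond, which makes C8 the carbonyl carbon of a trifluoromethyl ketone. The one group that is changed sits directly on C8, a reacting atom. In the 4-fluorophenyl member it is a benzene ring joined to C8 through one ring carbon, with fluorine on the ring carbon opposite. In the acetoxymethyl member it is a methylene carbon joined to C8 and bonded to the oxygen of an acetate ester. Each group stays attached to C8 in the ketone, giving 4-fluorophenyl trifluoromethyl ketone from the 4-fluorophenyl member and acetoxymethyl trifluoromethyl ketone from the acetoxymethyl member.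

The geometries come from B3LYP-D3(BJ)/def2-SVP for both levels; the numbers compared are electronic energies in the gas phase; for either member a barrier is the height above the reactant at its lowest located minimum; gaps of 1.0 kcal/mol or less are left uncalled. The 4-fluorophenyl member's barrier stands at 57.8 kcal/mol and the acetoxymethyl member's at 54.0 kcal/mol at M06-2X/def2-TZVP; the acetoxymethyl member's is the lower by 3.8 kcal/mol. At ωB97M-V/def2-TZVP the calculation gives 58.9 kcal/mol for the 4-fluorophenyl member and 54.3 kcal/mol for the acetoxymethyl member; the gap is 4.6 kcal/mol, and the lower barrier is the acetoxymethyl member's. The barriers move by +1.1 kcal/mol for the 4-fluorophenyl member and by +0.3 kcal/mol for the acetoxymethyl member between M06-2X/def2-TZVP and ωB97M-V/def2-TZVP; with its sign, as the acetoxymethyl member's barrier less the 4-fluorophenyl member's, the gap reads -3.8 kcal/mol and then -4.6 kcal/mol: a move of 0.8 kcal/mol. Across 170 counted pairs of 138 reactions in this class, by size, the median move is 0.6 kcal/mol for a barrier and 0.5 kcal/mol for a gap, and eight gaps of ten move by 0.9 kcal/mol or less; 134 of the pairs have a gap that is called at M06-2X/def2-TZVP: at ωB97M-V/def2-TZVP the order is kept in 115 of these, turned round in none and too close to call in 19; this pair is among those counted. Turning to a further pair of the class, take the gap at M06-2X/def2-TZVP as the estimate of the gap at ωB97M-V/def2-TZVP, usually to within 0.9 kcal/mol; against a gap's 0.5 kcal/mol, a barrier's own median move is 0.6 kcal/mol: more, but not twice as much; the 0.9 kcal/mol comes from the spread of the gaps' moves and holds nothing of the error of either level. This pair's gap moves by 0.8 kcal/mol, within the 0.9 kcal/mol that eight of ten keep; the order of the two holds, with the acetoxymethyl member the lower at M06-2X/def2-TZVP as at ωB97M-V/def2-TZVP.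

How often such an estimate holds was counted on some computed cases of the class; for further cases it may hold less often.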